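Each reactant in `Br[C:2]#[N+:5][O-:8].O=C[C:7](Br)=[CH2:3]>>O=C[C@@:7]1(Br)[C:2](Br)=[N:5][O:8][CH2:3]1` carries a bromine atom on a reacting carbon. In the first reactant, C2 bears that bromine and is joined by a triple bond to N5; N5 carries a positive formal charge and is bonded to O8, which carries a negative formal charge, so C2, N5 and O8 make up a nitrile oxide unit with a carbon at one end and an oxygen at the other. In the second reactant, C7 bears bromine and a formyl group, and a double bond joins it to C3, a methylene end with two hydrogens and no other substituent. The formyl group stands next to the reacting atoms: its carbon is attached to C7, and its carbon-oxygen double bond appears unchanged on both sides of the equation. The two ends of the nitrile oxide unit and the two ends of the double bond are the four atoms that take part in new bonds. The product as drawn pairs them in one way: O8 goes to the methylene end C3, and C2 goes to C7, the carbon with bromine and the formyl group. The product holds a five-membered ring, with C7, C2, N5, O8 and C3 in sequence. Oxygen and nitrogen are neighbours in this ring, and C2 keeps its bromine. C7 becomes a stereocentre, with bromine, the formyl group, C2 and C3 as its four substituents. The product bears no formal charges. At the transition state the reacting atoms form a ring of five atoms, and the formyl group's carbon-oxygen double bond is s-cis to the reacting C7-C3 double bond. Each number in a solvent rests on single points at the gas-phase geometries, in electronic energy at B3LYP-D3(BJ)/def2-SVP, and is set against the gas phase; the barrier is counted from the complex of the two partners; up to 0.5 kcal/mol counts as about the same. The calculation finds a barrier of 11.7 kcal/mol in the gas phase. Acetonitrile raises the barrier by 0.9 kcal/mol in the conductor-like model and raises it by 0.4 kcal/mol in SMD: the second counts as about the same as in the gas phase. Toluene raises the barrier by 0.5 kcal/mol in the conductor-like model and raises it by 0.4 kcal/mol in SMD: both count as about the same as in the gas phase. Acetonitrile and toluene leave the barrier about where the other does, 0.4 kcal/mol apart, both in the conductor-like model. The charges are IAO charges. The labelled atoms are C2, N5 and O8 of the nitrile oxide unit and C7 and C3 of the carbon-carbon double bond: C2-C7 and O8-C3 form, C7-C3 drops to a single bond, and the triple bond C2-N5 drops to a double bond. Signs aside, the labelled atoms bear 0.26 e less charge at the transition state than at the reactant end of the path. Take 100 steps computed alike whose labelled atoms bear over 0.10 e less charge, signs aside, at the transition state: acetonitrile in the conductor-like model lowers the barrier in 31 of them, leaves it about the same in 36 and raises it in 33; this step is among the 33 with the higher barrier; in SMD acetonitrile leaves this step's barrier about the same.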